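Start with the drawing: `C/[CH:1]=[N+:9](/C)[O-:7].C[C:5](C)=[CH:6]OC(F)(F)F>>C[C@@H:1]1[N:9](C)[O:7][C:5](C)(C)[C@H:6]1OC(F)(F)F`. C1 carries a methyl group and one hydrogen, and a double bond joins it to N9. N9 carries the positive charge and a methyl group, and O7 carries the negative charge. In the other molecule, C5 bears two methyl groups. C6 bears one hydrogen and the trifluoromethoxy group. Which bonds must form? C1-C6 and O7-C5 are the two new bonds, and they close a ring of five atoms.

The step drawn here, read from left to right, is a 1,3-dipolar cycloaddition of a nitrone to an alkene.

How high should the barrier be? The forecaster reasoned that the fluorines would drain the lone pair of the oxygen on C6. It expected only a weak lift of the alkene from that group and a little donation from the methyl pair on C5. The forecaster judged the two partners to be a pairing without strong polarization. It expected a moderate orbital gap and a barrier above that of the simplest unhindered cases. It expected the contacts at C5 and C6 to push that barrier up further. And the overall energy? The forecaster reasoned that trading pi bonds for sigma bonds should pay strongly. It expected the quaternary C5 in the ring to eat into that gain.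

Before you look at any energy, fix the convention: unless the sentence names something else, read every energy as electronic energy at ωB97M-V/def2-TZVP on geometries from B3LYP-D3(BJ)/def2-SVP in the gas phase and every barrier as measured from the separated molecules.

How high is the climb, then? The calculation finds a barrier that comes to 15.5 kcal/mol in electronic energy above the separated molecules at ωB97M-V/def2-TZVP//B3LYP-D3(BJ)/def2-SVP in the gas phase. The blind forecast of 19.0 kcal/mol for the barrier in electronic energy above the separated molecules at ωB97M-V/def2-TZVP//B3LYP-D3(BJ)/def2-SVP in the gas phase turned out 3.5 kcal/mol too high.

Now walk through the kinds of energy. Next on the ladder stands a barrier that comes to 17.0 kcal/mol in electronic energy with zero-point energy above the separated molecules at ωB97M-V/def2-TZVP//B3LYP-D3(BJ)/def2-SVP in the gas phase. One rung on, you reach a barrier that comes to 16.2 kcal/mol in enthalpy above the separated molecules at ωB97M-V/def2-TZVP//B3LYP-D3(BJ)/def2-SVP in the gas phase. What do you see at the following rung? There you meet a barrier that comes to 31.4 kcal/mol in free energy (harmonic, 1 atm) above the separated molecules at ωB97M-V/def2-TZVP//B3LYP-D3(BJ)/def2-SVP in the gas phase. At B3LYP-D3(BJ)/def2-SVP in the gas phase, free energy (harmonic, 1 atm) in place of electronic energy raises the barrier, counted from the separated molecules, by 15.9 kcal/mol.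

Now the low modes: the treatment after Grimme places each vibration's entropy between that of a harmonic oscillator and that of a free rotor, the softer the vibration the closer to the rotor, while zero-point energy and enthalpy stay harmonic. That treatment leaves you with a barrier that comes to 31.5 kcal/mol in free energy (low modes after Grimme, 1 atm) above the separated molecules at ωB97M-V/def2-TZVP//B3LYP-D3(BJ)/def2-SVP in the gas phase. The standard state is the remaining choice, and it gives a barrier that comes to 29.5 kcal/mol in free energy (harmonic, 1 M) above the separated molecules at ωB97M-V/def2-TZVP//B3LYP-D3(BJ)/def2-SVP in the gas phase. The low-mode treatment then gives a barrier that comes to 29.6 kcal/mol in free energy (low modes after Grimme, 1 M) above the separated molecules at ωB97M-V/def2-TZVP//B3LYP-D3(BJ)/def2-SVP in the gas phase.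

Where does the step lead? The path ends with a reaction energy of -24.7 kcal/mol in electronic energy between the minima at the two ends of the path at ωB97M-V/def2-TZVP//B3LYP-D3(BJ)/def2-SVP in the gas phase. The same path shows a reaction energy of -17.4 kcal/mol in electronic energy between the minima at the two ends of the path at B3LYP-D3(BJ)/def2-SVP in the gas phase. The two sides show a reaction energy of -36.1 kcal/mol in electronic energy between the separate, relaxed molecules of the two sides at ωB97M-V/def2-TZVP//B3LYP-D3(BJ)/def2-SVP in the gas phase. The blind forecast of -25.0 kcal/mol for the reaction energy in electronic energy between the separate, relaxed molecules of the two sides at ωB97M-V/def2-TZVP//B3LYP-D3(BJ)/def2-SVP in the gas phase turned out 11.1 kcal/mol too high.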